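Notes on `C[C:8]1(C)[O:1][CH:7]=[C:9]1C1CCCC1>>C[C:8](C)=[C:9](C1CCCC1)[CH:7]=[O:1]`. Two methyl groups sit on C8, which has no hydrogen and is bonded to O1 on one side and C9 on the other. C9 carries a cyclopentyl group, a saturated ring attached through one of its carbons. C7 bears a single hydrogen and links O1 to C9, and C7 and C9 are the two ends of the ring double bond. The reactant is a neutral four-membered ring with one oxygen in it and one carbon-carbon double bond. In the one step drawn, O1-C8 breaks and the ring opens. In the same step, O1-C7 rises to a double bond, C9-C8 rises to a double bond, and C7-C9 drops to a single bond. The product is an open-chain aldehyde: O1 is now a terminal carbonyl oxygen on C7, and C9 bears the aldehyde carbon on an alkene whose other end is the dimethyl carbon C8.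

A card (a summary in numbers, counted over reactions of one class) of this reaction's class rests on 58 reactions that we have computed ourselves; each is, as drawn, a four-electron ring opening of a 2H-oxete; these reactions all start from 2H-oxete, 3-methyl-2H-oxete, or a 2,2-dimethyl-2H-oxete with a group at position 3. Electronic energies throughout, at ωB97M-V/def2-TZVP//B3LYP-D3(BJ)/def2-SVP in the gas phase; barriers are measured from the minimum at the reactant end of the path. The card's median barrier is 27.9 kcal/mol, and eight of ten of its barriers lie between 25.6 kcal/mol and 30.1 kcal/mol. With each member left out in turn, the median of the others misses its barrier by 1.4 kcal/mol on the mean and comes within two kcal/mol for 76% of them. Left out in its turn, this reaction is given 27.9 kcal/mol. The calculation on this reaction itself puts the barrier at 30.2 kcal/mol. Against the card's middle eight tenths this barrier lies at the span's upper edge, within 0.1 kcal/mol of that end. By 2.3 kcal/mol the estimate is too low: a miss larger than the card's mean error, 1.4 kcal/mol. At the saddle point, for O1-C8 eight of ten of the card's reactions have 2.06 Å to 2.12 Å, the card estimates 2.09 Å, and the calculation gives 2.09 Å.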